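Start with what sits on the reacting atoms of `CCC[C:1]([S:3][CH2:4][CH:9]=[CH2:7])=[CH2:5]`. C1 carries a propyl chain, the sulfur S3 and a terminal methylene, C5. On its other side S3 is bonded to C4, the methylene end of an allyl group that runs on through C9 to the terminal carbon C7. The product is `CCC[C:1](=[S:3])[CH2:5][CH2:7][CH:9]=[CH2:4]`. To get there, C5-C7 forms and S3-C4 breaks. In the drawn structures C1-S3 rises to a double bond and C5-C1 drops to a single bond. In the allyl part C4-C9 rises to a double bond and C9-C7 drops to a single bond. The reacting atoms form a ring of six atoms at the transition state, and its shape is a chair. The propyl chain is attached to C1 and is no member of that ring.

What would one say from the structures alone? The forecaster reasoned that a carbon-sulfur single bond is long and weak, so that stretching it should cost little. It therefore expected the cleavage to run ahead of the carbon-carbon bond formation. The forecaster thought that both changes would still belong to one motion, with no intermediate on the way. The forecaster argued that a thioketone gains less from its new double bond than a ketone would, so that the driving force should be small and the transition state should lie near the middle of the path. For the barrier it expected the usual cost of a chair shift of this kind, taken down somewhat because the cleavage should be cheap.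

Now the path itself, from the reactant end. Two conventions are needed: bond orders are Wiberg bond orders in the IAO basis, and unless something else is named, an energy here is an electronic energy at B3LYP-D3(BJ)/def2-SVP in the gas phase, and a barrier is counted from the minimum at the reactant end of the path. The thing to look at near the start is the gap between the two carbon ends and the state of the sulfur-allyl link: 1% into the stretch of the path in which the bonds change, the electronic energy at B3LYP-D3(BJ)/def2-SVP in the gas phase stands at 5.6 kcal/mol above the minimum at the reactant end of the path; C5-C7 is 2.80 Å long (bond order 0.04), S3-C4 is 1.90 Å long (0.90).

Where does the top of the hill lie? The transition state comes at 49% of the stretch of the path in which the bonds change. On its position, the blind forecast that the transition state would be central holds: judged by how far the bond changes have come, the transition state is central. The height of that point comes out as a 19.5 kcal/mol barrier in electronic energy above the minimum at the reactant end of the path at B3LYP-D3(BJ)/def2-SVP in the gas phase. On the same geometries the second method gives a 26.3 kcal/mol barrier in electronic energy above the minimum at the reactant end of the path at ωB97M-V/def2-TZVP//B3LYP-D3(BJ)/def2-SVP in the gas phase. Concerning the height, the blind forecast of 26.0 kcal/mol for the barrier in electronic energy above the minimum at the reactant end of the path at B3LYP-D3(BJ)/def2-SVP in the gas phase lies 6.5 kcal/mol over the calculated value.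

Do the two bonds trade places in one go? The blind forecast that the path would run in one stage holds: along the path the bonds change in one stage. The midpoints of the two changes can be located: S3-C4 reaches half of its change at 47% of the stretch of the path in which the bonds change, and C5-C7 reaches half of its change at 53% of that stretch. As to the sequence, the blind forecast that S3-C4 would change before C5-C7 along the path has the numbers leaning in its favour: they put S3-C4 ahead, though not by enough on every measure for a firm call.

What remains is the far end of the stretch, where the same two distances are worth reading again alongside the energy: 100% into the stretch of the path in which the bonds change, the electronic energy at B3LYP-D3(BJ)/def2-SVP in the gas phase stands at 0.6 kcal/mol above the minimum at the reactant end of the path; C5-C7 is 1.58 Å long (bond order 0.93), S3-C4 is 2.89 Å long (0.05).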